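`C/[CH:1]=[CH:8]/[CH2:3][SiH2:7]c1ccc([N+](=O)[O-])cc1>>C[C@H:1]([CH:8]=[CH2:3])[SiH2:7]c1ccc([N+](=O)[O-])cc1`

`C/[CH:1]=[CH:8]/[CH2:3][SiH2:7]C1CCCC1>>C[C@H:1]([CH:8]=[CH2:3])[SiH2:7]C1CCCC1`

Each of the two reactions drawn here, read from left to right, is a 1,3-silyl shift of an allylsilane.

One group on silicon is the single change between the two structures. The 4-nitrophenyl member carries a benzene ring on Si7, with a nitro group on the ring carbon opposite the one bonded to silicon. The cyclopentyl member carries a saturated five-membered carbon ring, bonded to Si7 through one ring carbon. This group sits directly on Si7, the atom that gains one bond and loses another, and it stays on silicon in both products. The rest of each starting molecule is shared: Si7 bears two hydrogens and is bonded to the methylene carbon C3; C3 is bonded to C8; C8 is double-bonded to C1, which bears a methyl group. The double bond is drawn trans. In both reactions Si7-C1 forms and Si7-C3 breaks, so silicon passes from one end of the three-carbon unit to the other. C3-C8 rises to a double bond, and C8-C1 drops to a single bond. Each product is a branched allylsilane with a terminal vinyl group made of C8 and C3. Its C1 holds silicon, the methyl group, a hydrogen and C8, and is a stereocentre, drawn with one configuration.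

The barriers are given in electronic energy, in the gas phase; one set of geometries, from B3LYP-D3(BJ)/def2-SVP, serves both levels; a gap is called only where it is larger than 1.0 kcal/mol; the two barriers have the same kind of zero: the reactant at its lowest located minimum.

At M06-2X/def2-TZVP one finds a barrier of 44.7 kcal/mol for the 4-nitrophenyl member and of 45.7 kcal/mol for the cyclopentyl member: the two lie 1.0 kcal/mol apart, too close to call.

The barriers at ωB97M-V/def2-TZVP are 46.0 kcal/mol for the 4-nitrophenyl member and 47.1 kcal/mol for the cyclopentyl member; the gap is 1.1 kcal/mol, and the lower barrier is the 4-nitrophenyl member's.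

The 4-nitrophenyl member's barrier moves by +1.3 kcal/mol from M06-2X/def2-TZVP to ωB97M-V/def2-TZVP, the cyclopentyl member's by +1.4 kcal/mol; the gap, the cyclopentyl member's barrier less the 4-nitrophenyl member's, goes from +1.0 kcal/mol to +1.1 kcal/mol: a move of 0.1 kcal/mol.

Over 245 counted pairs, made of 186 reactions of this class, a barrier's move has a median size of 1.4 kcal/mol, a gap's move one of 0.2 kcal/mol, and eight of ten gaps move by no more than 0.6 kcal/mol; among the 153 pairs with a called gap at M06-2X/def2-TZVP the order is the same at ωB97M-V/def2-TZVP for 140, the other way round for none and too close to call for 13; the count takes in this pair too.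

For a further pair of this class, what the gap is at M06-2X/def2-TZVP serves as the estimate at ωB97M-V/def2-TZVP, and eight of ten stay within 0.6 kcal/mol of that; a single barrier is another matter: its median move, 1.4 kcal/mol, is at least twice the gap's, 0.2 kcal/mol; these numbers are on the change of level alone, not on how true either level is.

For this pair the gap's move is 0.1 kcal/mol: within the 0.6 kcal/mol that covers eight cases of ten; at M06-2X/def2-TZVP the two are too close to call; at ωB97M-V/def2-TZVP the 4-nitrophenyl member has the lower barrier.

How often such an estimate holds was counted on some computed cases of the class; for further cases it may hold less often.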